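`COC(=O)[N:2]=[N+:3]=[N-:4].Fc1ccccc1[C:1]#[CH:5]`

Start with what sits on the reacting atoms. The azide end N2 carries the ester group. The alkyne carbon C1 carries the fluorophenyl ring, with the fluorine on the ring position next to the point of attachment, and the other alkyne carbon, C5, carries a hydrogen. The reaction as drawn is `COC(=O)[N:2]=[N+:3]=[N-:4].Fc1ccccc1[C:1]#[CH:5]>>COC(=O)[n:2]1[n:3][n:4][c:1](-c2ccccc2F)[cH:5]1`. As drawn, from left to right, this step is a 1,3-dipolar cycloaddition of an azide to an alkyne. Two bonds form: N2-C5 and N4-C1. The product holds a five-membered ring of three nitrogens and two carbons, with the ester group on one ring nitrogen and the fluorophenyl ring on a ring carbon.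

When I plan a reaction, I ask for the barrier as one number. How high is it, what kind of energy is that number, and where does the count start?

A convention comes first: unless something else is named, an energy here is an electronic energy at ωB97M-V/def2-TZVP on geometries from B3LYP-D3(BJ)/def2-SVP in the gas phase and a barrier is counted from the separated molecules. On that footing, the saddle point has a barrier of 21.8 kcal/mol in electronic energy above the separated molecules at ωB97M-V/def2-TZVP//B3LYP-D3(BJ)/def2-SVP in the gas phase. That is the bare figure. What happens to it once the vibrations come in? With zero-point energy, the calculation has a barrier of 22.2 kcal/mol in electronic energy with zero-point energy above the separated molecules at ωB97M-V/def2-TZVP//B3LYP-D3(BJ)/def2-SVP in the gas phase. For enthalpy, the figure is a barrier of 22.1 kcal/mol in enthalpy above the separated molecules at ωB97M-V/def2-TZVP//B3LYP-D3(BJ)/def2-SVP in the gas phase. Free energy with plain harmonic vibrations gives a barrier of 33.9 kcal/mol in free energy (harmonic, 1 atm) above the separated molecules at ωB97M-V/def2-TZVP//B3LYP-D3(BJ)/def2-SVP in the gas phase.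

The soft vibrations are the next thing to settle. The treatment of low modes after Grimme gives each vibration an entropy between that of a harmonic oscillator and that of a free rotor, closer to the rotor the softer the vibration, while zero-point energy and enthalpy stay harmonic. With that treatment, I read a barrier of 35.6 kcal/mol in free energy (low modes after Grimme, 1 atm) above the separated molecules at ωB97M-V/def2-TZVP//B3LYP-D3(BJ)/def2-SVP in the gas phase.

The standard state is the remaining choice. Moving from a pressure to a concentration, the harmonic treatment gives a barrier of 32.0 kcal/mol in free energy (harmonic, 1 M) above the separated molecules at ωB97M-V/def2-TZVP//B3LYP-D3(BJ)/def2-SVP in the gas phase. The low-mode treatment on the same footing gives a barrier of 33.7 kcal/mol in free energy (low modes after Grimme, 1 M) above the separated molecules at ωB97M-V/def2-TZVP//B3LYP-D3(BJ)/def2-SVP in the gas phase.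

Every count so far started from the two separated molecules. Where else can a count start? The two partners also form a complex at the reactant end of the path, and that minimum is a starting point of its own. From there, the calculation has a barrier of 27.2 kcal/mol in electronic energy above the complex of the two partners at ωB97M-V/def2-TZVP//B3LYP-D3(BJ)/def2-SVP in the gas phase. In free energy, the same starting point carries a barrier of 28.3 kcal/mol in free energy (harmonic, 1 M) above the complex of the two partners at ωB97M-V/def2-TZVP//B3LYP-D3(BJ)/def2-SVP in the gas phase.

How far apart do the two starting points lie? Counted from the complex of the two partners the barrier in electronic energy at B3LYP-D3(BJ)/def2-SVP in the gas phase is 7.6 kcal/mol higher than counted from the separated molecules. The depth of the complex is no sharp number here: in a double-zeta basis close partners borrow each other's basis functions, and that lowers both the complex and the transition state by a few kcal/mol against the separated molecules.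

Where does the step lead? The step shows a -58.4 kcal/mol reaction energy in electronic energy between the minima at the two ends of the path at ωB97M-V/def2-TZVP//B3LYP-D3(BJ)/def2-SVP in the gas phase. The step also shows a -56.9 kcal/mol reaction energy in electronic energy between the minima at the two ends of the path at B3LYP-D3(BJ)/def2-SVP in the gas phase.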